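`COC(=O)[N:3]=[N+:5]=[N-:7].C[C:1]#[C:6]C(F)(F)F`

Let us take our time with what is drawn on the board. In the azide, N3 carries the ester group, and the chain runs on through N5 to the terminal N7. N5 is drawn with a positive formal charge and N7 with a negative one. In the alkyne, a triple bond joins C1 and C6; C1 carries a methyl group and C6 carries a trifluoromethyl group. Written out with its labels, the step is `COC(=O)[N:3]=[N+:5]=[N-:7].C[C:1]#[C:6]C(F)(F)F>>COC(=O)[n:3]1[n:5][n:7][c:1](C)[c:6]1C(F)(F)F`. The step drawn here, read from left to right, is a 1,3-dipolar cycloaddition of an azide to an alkyne.

Now we read the two sides against each other. Two bonds form: N3-C6 and N7-C1. In the drawn product, N3 is bonded to N5 and C6, and N7 is bonded to N5 and C1. The ester group on N3 and the trifluoromethyl group on C6 therefore stand on neighbouring atoms, and the methyl group stands on C1, which is bonded to N7. The product as drawn holds a five-membered ring. We also keep an eye on N5-N7, drawn double in the azide, and on C6-C1, drawn triple in the alkyne; in the product, N5-N7 and C6-C1 stand inside the ring.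

To walk along the path, we need to agree on our terms. Energies are given in electronic energy at B3LYP-D3(BJ)/def2-SVP in the gas phase and a barrier is counted from the complex of the two partners, unless something else is named. For the bonds we use one measure throughout: bond orders are Wiberg bond orders in the IAO basis. Our eyes go to N3 and C6, and to N7 and C1, the pairs of atoms that the new bonds join. 24% into the stretch of the path in which the bonds change, the electronic energy at B3LYP-D3(BJ)/def2-SVP in the gas phase stands at 19.9 kcal/mol above the complex of the two partners; N3-C6 is 2.27 Å long (bond order 0.18), N7-C1 is 2.27 Å long (0.20).

Where does the transition state lie? The transition state comes at 33% of the stretch of the path in which the bonds change. How high does it stand? The calculation arrives at a barrier of 20.8 kcal/mol above the complex of the two partners, in electronic energy at B3LYP-D3(BJ)/def2-SVP in the gas phase. Right beside it stands a barrier of 24.9 kcal/mol above the complex of the two partners, in electronic energy at ωB97M-V/def2-TZVP//B3LYP-D3(BJ)/def2-SVP in the gas phase. How far have the bond changes come at this saddle point? Judged by how far the bond changes have come at the transition state, 23% on average (under 40% early, over 60% late), the transition state is early; the per cent of the stretch says where it lies on the way, which is another measure. The path runs in one stage.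

We now go on along the path and look again at N3-C6 and N7-C1, with the energy beside them. 73% into the stretch of the path in which the bonds change, the electronic energy at B3LYP-D3(BJ)/def2-SVP in the gas phase stands at 6.4 kcal/mol below the complex of the two partners; N3-C6 is 1.82 Å long (bond order 0.78), N7-C1 is 1.57 Å long (0.97). From the point at 73% of that stretch the energy has 51.3 kcal/mol yet to fall to the minimum at the product end of the path. The step as a whole carries a reaction energy that comes to -57.7 kcal/mol between the minima at the two ends of the path, in electronic energy at B3LYP-D3(BJ)/def2-SVP in the gas phase.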